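`CCC(=O)C[N+:9]([B-:2](F)(F)[CH2:8][CH:5]=[CH2:6])=[CH2:4]`

Which groups sit on or next to the reacting atoms? Two fluorines sit on B2, and an allyl chain runs from C8 on boron through C5 to the terminal alkene carbon C6. A side chain with a ketone carbonyl and an ethyl group beyond it sits on N9, the nitrogen next to the methylene carbon C4.

How is the step drawn? It is drawn as `CCC(=O)C[N+:9]([B-:2](F)(F)[CH2:8][CH:5]=[CH2:6])=[CH2:4]>>CCC(=O)C[N:9]([B:2](F)F)[CH2:4][CH2:6][CH:5]=[CH2:8]`.

As drawn, from left to right, this step is a transfer of the allyl group from boron to the imine carbon within the adduct of an allylborane with an imine, over a ring of six, giving an aminoborane.

What stands on each side? The left side is one molecule, `[CH2:6]=[CH:5][CH2:8][B-:2](F)(F)[N+:9](=[CH2:4])CC(=O)CC`, with a formal negative charge on B2 and a formal positive charge on N9, and with N9 double-bonded to C4. The right side is also one molecule, `[CH2:8]=[CH:5][CH2:6][CH2:4][N:9](CC(=O)CC)[B:2](F)F`, and it carries no formal charge on B2 or N9.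

Which bonds are new and which are gone? One bond is new: C6-C4 forms, joining the terminal alkene carbon of the allyl chain to the methylene carbon. One bond is gone: C8-B2 breaks, and boron keeps no carbon substituent.

What becomes of the double bonds? N9-C4 drops to a single bond. C6-C5 drops to a single bond as well, and C5-C8 rises to a double bond. The new chain on N9 runs through C4, C6 and C5 to C8, the methylene end of a terminal alkene.

Everything here is at B3LYP-D3(BJ)/def2-SVP in the gas phase, the geometries and harmonic frequencies too; each reaction energy is the difference between the reactant and the product, each at its lowest located minimum: what the product side has, less what the reactant side has; the class is one in which one molecule becomes another. This step's reaction energy is -24.7 kcal/mol in electronic energy and -22.9 kcal/mol with zero-point energy: a correction of +1.8 kcal/mol. With the count of molecules unchanged no vibration is won from free motion or lost to it; each vibration holds zero-point energy even at absolute zero, and the correction comes from how stiff the vibrations are on either side. Leaving the class aside and counting all 17,607 computed steps in which one molecule becomes another, none larger than 26 non-hydrogen atoms, the correction has a median of 0.0 kcal/mol, and four in five lie between -0.9 kcal/mol and +1.9 kcal/mol; a step of an unknown class can go by the rule by the count of molecules: its electronic reaction energy alone, with a margin of 1.9 kcal/mol. For the 192 steps counted in this class alone the correction has a median of +1.8 kcal/mol and spans +1.5 kcal/mol to +2.1 kcal/mol in four cases of five; this step's own correction lies inside that range. On a further step of the class the estimate of the reaction energy with zero-point energy is its electronic reaction energy plus 1.8 kcal/mol, with a margin of 0.3 kcal/mol (how far that range reaches from its median: at least four in five of the counted steps stay within that margin); such a margin covers the correction alone and says nothing of how accurate either reaction energy is. Here the rule by the count of molecules leaves -24.7 kcal/mol as it stands, and the calculation gives -22.9 kcal/mol: a gap of 1.8 kcal/mol, inside that rule's margin of 1.9 kcal/mol. The class's rule on this step: -24.7 kcal/mol plus 1.8 kcal/mol gives -22.9 kcal/mol, which is the computed value to the tenth; on this step the class's rule is the closer of the two.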